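`c1c(cccc1)-n1c([cH:7][c:1](n1)[C:8]1([CH3:4])[CH2:3][CH2:6][O:9][CH2:2][CH2:5]1)NC(Nc1ccccc1)=O`

We begin with the rings: a pyrazole carries a phenyl on a nitrogen and a phenylurea on the carbon beside that nitrogen, and at C1 it is joined through a single bond to C8, a quaternary carbon of a saturated ring containing O9. C8 also holds the methyl C4. On the board we have `c1c(cccc1)-n1c([cH:7][c:1](n1)[C:8]1([CH3:4])[CH2:3][CH2:6][O:9][CH2:2][CH2:5]1)NC(Nc1ccccc1)=O`. We read the moving part, C5-C2-O9-C6-C3-C8, as that whole saturated ring. The motion is a tetrahydropyran ring moving out of its chair. We take C8 as the hub, with C3 and C5 as its ring neighbours. The neural network potential OrbMol v2 provided both energies and geometries.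

The forecaster saw O9 opposite the quaternary carbon C8 and reasoned that the flip had to pass through a half-chair-like region, with bonds eclipsing around part of the ring. It took the unsubstituted oxygen ring as the parent and judged that the oxygen eased the torsional cost a little, carrying no hydrogens, while its short bonds tightened the ring. In the starting chair it placed the pyrazole axial, able to turn its face from the axial hydrogens on the carbons next to oxygen, and it credited that start with some repulsion that leaving the chair partly released. In the twist-boat it saw the aryl group swing to a more isoclinal position, away from those hydrogens. Against that, it reasoned, the quaternary centre made eclipsing around C8 costlier, as C3 and C5 had to pass methyl and aryl, and the barrier fell little. It treated the urea and both phenyl groups as spectators, too remote to matter beyond minor dispersion changes. It settled on a barrier slightly below the parent value and a twist-boat lying about as far above the start as in the parent.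

The two minima are a chair and a twist-boat. In the chair, C4 on C8 is equatorial and C1 on C8 is axial. A chair with an axial group need not be the lower of the ring's two chairs. The potential approximates ωB97M-V with def2-TZVPD. The group joined through C8-C1 turns as well. The total pucker of the ring reads 0.59 Å in the transition structure, against 0.56 Å in the chair and 0.76 Å in the twist-boat. Counting starts at the first minimum, in gas-phase electronic energy, except where stated. We find a 12.0 kcal/mol barrier in electronic energy. The path began from a single initial conformer. We read off 12.1 kcal/mol as the free energy of activation at 298 K (low modes treated after Grimme). On the barrier in electronic energy the forecaster offered 9.8 kcal/mol, which is 2.2 kcal/mol too low. The end lies 6.5 kcal/mol above the start in electronic energy. In free energy at 298 K the end lies at 6.2 kcal/mol against the start. We also note a barrier of 5.5 kcal/mol in electronic energy for the way back. The forecast of 4.8 kcal/mol for the end minus the start in electronic energy proved 1.7 kcal/mol too low. Other ways out of this chair, and the other chair, were not computed.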